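How far along its path does the saddle point of this step lie, and how does that compare with other steps of its kind?

Let me take you through the drawing slowly, starting with what sits on the reacting atoms: `CC(C)OC[C@@:9]1([Cl:1])[N:5]=[N:7]1>>CC(C)OC[C:9][Cl:1].[N:5]#[N:7]`. Look at C9 on the left-hand side. It carries a chlorine atom, Cl1, and a methylene group, and its remaining two bonds go to the nitrogen atoms N5 and N7. That methylene group is the neighbour of C9, and it bears an ether oxygen, which in turn bears an isopropyl group, a central carbon with two methyl groups on it. N5 and N7 bear nothing beyond each other and C9. The ring in this molecule has three atoms, one carbon and two nitrogens, with a double bond between the two nitrogens. No formal charge is drawn anywhere.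

As drawn, from left to right, this step is a loss of dinitrogen from a diazirine to a carbene.

Now read across the arrow. On the right stand `CC(C)OC[C:9][Cl:1]` and `[N:5]#[N:7]`. Compare the neighbours of each atom on the two sides. C9 has four neighbours on the left and two on the right: Cl1 and the methylene carbon stay, N5 and N7 are gone. So C9-N5 breaks and C9-N7 breaks, and these are the two bonds that break in this step. No bond forms between atoms that were unconnected on the left. N5 and N7 stay joined to each other, and they leave as a molecule of their own. N5-N7 is drawn as a double bond in the reactant and as a triple bond in dinitrogen. C9-Cl1 is drawn as a single line on each side. C9 ends up with two bonds drawn to it, and it is the carbene centre of the product. The rest of the chain, from the methylene group through the oxygen to the isopropyl group, appears unchanged on the right, and none of its bonds is among those that change. With two bonds breaking at one carbon, there are two distances to watch along the path, C9-N5 and C9-N7, and each has its own bond order at every point.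

How far a bond has come means the share that it has made of its change in Wiberg bond order between the path's two ends; energies are electronic, at B3LYP-D3(BJ)/def2-SVP, in the gas phase, counted from the minimum at the reactant end of the path. 34.8 kcal/mol is the barrier, +11.9 kcal/mol the reaction energy. The saddle point has C9-N5 at 2.05 Å (bond order 0.51) and C9-N7 at 1.77 Å (bond order 0.62). The 54 steps of its class, computed alike, have a median of 37% for how far the two breaking bonds have come at the saddle point, and eight of ten lie between 31% and 42%; here it is 42% on the mean: this step lies at the upper edge of that span, within a point of its end. These steps split at their median reaction energy, +2.2 kcal/mol: the half with the lower reaction energies has its saddle points at a median of 35%, the other half at 41%: in this class the bonds have come less far at the saddle points of the steps with the lower reaction energies; this step is of the half with the higher reaction energies. Beside two other classes computed alike, from the most downhill on, each with its median reaction energy and the median of how far the bonds have come at its saddle points: an oxidation of a sulfide or thiophene at sulfur by a peracid, 78 steps: -41.9 kcal/mol, 26%; a loss of carbon dioxide from a beta-lactone ([2+2] cycloreversion to an alkene), 170 steps: -14.9 kcal/mol, 59%; this step's class, 54 steps: +2.2 kcal/mol, 37%. Within 6 points of the median of this step's class: there lie eight of ten or more of its steps, and so much a next step of the class has to allow for; less far the lower that next step's reaction energy. B3LYP-D3(BJ)/def2-SVP puts this step's reaction energy too high: on the same geometries ωB97M-V/def2-TZVP gives +6.1 kcal/mol. At ωB97M-V/def2-TZVP the median reaction energy for this step's class would be about -3 kcal/mol in place of +2.2 kcal/mol, so over half of the steps counted for it are downhill, not uphill. At ωB97M-V/def2-TZVP the median reaction energy for the oxidation of a sulfide or thiophene at sulfur by a peracid would be about -52 kcal/mol in place of -41.9 kcal/mol.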